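Two bonds have to be made between `C[C:8](C)=[N+:5]=[N-:9]` and `CCC[C:6](C)=[CH2:1]`, one at C8 and one at N9, the two ends of the chain C8, N5, N9. Each new bond must land on one carbon of the double bond, C6 or C1. Nothing has to break outright: C6-C1 drops to a single bond, and C8-N5 drops to a single bond. C8 carries two methyl groups. C6 carries a methyl group and a propyl group, while C1 is a bare methylene end. The two ends of one molecule can meet the two ends of the other in two ways, and that is the fork.

In `C[C:8](C)=[N+:5]=[N-:9].CCC[C:6](C)=[CH2:1]>>CCC[C@@:6]1(C)[C:8](C)(C)[N:5]=[N:9][CH2:1]1`, the substituted carbon at carbon path, C8-C6 and N9-C1 form. The two carbons that carry the substituents end up bonded to each other in `CCC[C@]1(C)CN=NC1(C)C`, and the methylene carbon ends up on nitrogen. In `C[C:8](C)=[N+:5]=[N-:9].CCC[C:6](C)=[CH2:1]>>CCC[C@:6]1(C)[N:9]=[N:5][C:8](C)(C)[CH2:1]1`, the substituted carbon at nitrogen path, C8-C1 and N9-C6 form. In `CCC[C@@:6]1(C)[CH2:1][C:8](C)(C)[N:5]=[N:9]1` the methylene carbon is bonded to both C8 and C6, and C6 is bonded to N9. Each product holds a ring of five atoms with a nitrogen-nitrogen double bond in it.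

Three things are open. What do the new bonds look like at each transition state? How high is each barrier above the starting molecules? And what, beyond the barrier, sets the two transition states apart?

Take the substituted carbon at carbon path. Its reacting atoms form a ring of five atoms at the transition state: C8, N5, N9, C1 and C6. By bond order is meant the Wiberg bond order in the IAO basis, at B3LYP-D3(BJ)/def2-SVP. What has C8-C6 done by this point? C8-C6 has made 35% of its change in bond order at the transition state of the substituted carbon at carbon path. And the bond from N9 to C1? N9-C1 has made 36% of its change in bond order, and the two forming bonds have made 35% of their change in bond order on average.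

Now the substituted carbon at nitrogen path, with its new bonds paired the other way. What has C8-C1 done at its transition state? C8-C1 has made 33% of its change in bond order at the transition state of the substituted carbon at nitrogen path. And the bond from N9 to C6? N9-C6 has made 28% of its change in bond order. Across the pair, the two forming bonds have made 30% of their change in bond order on average.

With both transition states in view, the question of height can be put. How much energy separates each of them from the two starting molecules? The setting, unless another is named: electronic energy, ωB97M-V/def2-TZVP//B3LYP-D3(BJ)/def2-SVP, the gas phase, with a barrier measured from the separated molecules. Set side by side, going from the substituted carbon at carbon path to the substituted carbon at nitrogen path lowers the barrier in electronic energy above the separated molecules at ωB97M-V/def2-TZVP//B3LYP-D3(BJ)/def2-SVP in the gas phase by 4.3 kcal/mol, from 17.6 kcal/mol to 13.3 kcal/mol. Between the two, the substituted carbon at nitrogen path is favoured over the substituted carbon at carbon path, of the paths computed.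

What of the products themselves, `CCC[C@]1(C)CN=NC1(C)C` and `CCC[C@@]1(C)CC(C)(C)N=N1`? The reaction energy in electronic energy between the separate, relaxed molecules of the two sides at ωB97M-V/def2-TZVP//B3LYP-D3(BJ)/def2-SVP in the gas phase on the substituted carbon at carbon path, -38.9 kcal/mol, is higher than that on the substituted carbon at nitrogen path, -44.4 kcal/mol.

Do the transition states differ in how much bond making they have done? The mean share of their change in bond order that the two forming bonds have made at the transition state of the substituted carbon at carbon path, 35%, and that at the transition state of the substituted carbon at nitrogen path, 30%, are about the same.

Where on the path do they stand? The transition state is early in both paths.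

How evenly are the two new bonds made within each transition state? The synchronicity at the transition state of the substituted carbon at carbon path, 0.99, is larger than that at the transition state of the substituted carbon at nitrogen path, 0.91. On the substituted carbon at carbon path the pair can be asked about directly: is either bond in front? N9-C1 and C8-C6 are about equally far along at the transition state of the substituted carbon at carbon path.

One question remains: how do the two barriers stand at the level that produced the geometries? The barrier in electronic energy above the separated molecules at B3LYP-D3(BJ)/def2-SVP in the gas phase on the substituted carbon at carbon path, 14.2 kcal/mol, is higher than that on the substituted carbon at nitrogen path, 10.4 kcal/mol.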